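In `Brc1ccc(/[CH:2]=[CH:1]\[CH2:5][O:7][C:4]#[N:9])cc1>>Brc1ccc([C@@H:2]([N:9]=[C:4]=[O:7])[CH:1]=[CH2:5])cc1` one bond has to be made, N9-C2, and one has to be broken, O7-C5. N9 is the end of the cyano group, whose carbon C4 is tied to O7. O7 is bonded to the methylene carbon C5, and C2, the other end of the alkene C1-C2, carries the bromophenyl ring. Read along the chain, N9, C4, O7, C5, C1 and C2 are six atoms in a row, and the two ends of that row are the atoms that have to join. The drawn product shows further changes: C1-C2 drops to a single bond, C5-C1 gains double-bond character, C4-O7 rises to a double bond, and N9-C4, drawn triple in the reactant, is drawn double in the product. At the saddle point the reacting atoms form a ring of six atoms. As drawn, from left to right, this step is a [3,3]-sigmatropic rearrangement of an allylic cyanate or thiocyanate to an isocyanate or isothiocyanate.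

The saddle point and the minima on both sides were optimised at B3LYP-D3(BJ)/def2-SVP in gas phase, and every other level in this discussion is a single point on those geometries. How high does the saddle point stand above the reactant? What does each single point do to that barrier, and what energy separates the two ends of the step? Unless something else is named, an energy here is an electronic energy at B3LYP-D3(BJ)/def2-SVP in the gas phase, and a barrier is counted from the reactant at its lowest located minimum.

The shifts come one functional at a time, and within each functional one basis set at a time. With the functional of the geometry kept and the basis set changed, set against B3LYP-D3(BJ)/def2-SVP, B3LYP-D3(BJ)/def2-TZVP//B3LYP-D3(BJ)/def2-SVP lowers the barrier, counted from the reactant at its lowest located minimum, by 2.3 kcal/mol, both in electronic energy in the gas phase. A second functional enters as two single points, beginning on the basis set of the geometry: set against B3LYP-D3(BJ)/def2-SVP, PBE0-D3(BJ)/def2-SVP//B3LYP-D3(BJ)/def2-SVP raises the barrier, counted from the reactant at its lowest located minimum, by 3.7 kcal/mol, both in electronic energy in the gas phase. The same functional on the second basis set completes that pair: set against B3LYP-D3(BJ)/def2-SVP, PBE0-D3(BJ)/def2-TZVP//B3LYP-D3(BJ)/def2-SVP raises the barrier, counted from the reactant at its lowest located minimum, by 1.6 kcal/mol, both in electronic energy in the gas phase. A third functional enters in the same way, and on the basis set of the geometry, set against B3LYP-D3(BJ)/def2-SVP, ωB97X-D/def2-SVP//B3LYP-D3(BJ)/def2-SVP raises the barrier, counted from the reactant at its lowest located minimum, by 7.1 kcal/mol, both in electronic energy in the gas phase. On its second basis set, set against B3LYP-D3(BJ)/def2-SVP, ωB97X-D/def2-TZVP//B3LYP-D3(BJ)/def2-SVP raises the barrier, counted from the reactant at its lowest located minimum, by 4.9 kcal/mol, both in electronic energy in the gas phase.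

What are the barriers themselves, taken in that same order of levels? With the saddle point and the minima on both sides kept as optimised at B3LYP-D3(BJ)/def2-SVP, the barrier in electronic energy above the reactant at its lowest located minimum in the gas phase comes to 14.5 kcal/mol at B3LYP-D3(BJ)/def2-SVP, 12.2 kcal/mol at B3LYP-D3(BJ)/def2-TZVP, 18.2 kcal/mol at PBE0-D3(BJ)/def2-SVP, 16.1 kcal/mol at PBE0-D3(BJ)/def2-TZVP, 21.6 kcal/mol at ωB97X-D/def2-SVP and 19.4 kcal/mol at ωB97X-D/def2-TZVP.

The two ends of the step remain, in the same order. The calculation sets out from a reaction energy in electronic energy between the reactant and the product, each at its lowest located minimum at B3LYP-D3(BJ)/def2-SVP in the gas phase that comes to -27.6 kcal/mol. The single point with the second basis set yields a reaction energy in electronic energy between the reactant and the product, each at its lowest located minimum at B3LYP-D3(BJ)/def2-TZVP//B3LYP-D3(BJ)/def2-SVP in the gas phase that comes to -25.9 kcal/mol. The second functional brings a reaction energy in electronic energy between the reactant and the product, each at its lowest located minimum at PBE0-D3(BJ)/def2-SVP//B3LYP-D3(BJ)/def2-SVP in the gas phase that comes to -29.6 kcal/mol. Its second basis set brings a reaction energy in electronic energy between the reactant and the product, each at its lowest located minimum at PBE0-D3(BJ)/def2-TZVP//B3LYP-D3(BJ)/def2-SVP in the gas phase that comes to -27.4 kcal/mol. The third functional has a reaction energy in electronic energy between the reactant and the product, each at its lowest located minimum at ωB97X-D/def2-SVP//B3LYP-D3(BJ)/def2-SVP in the gas phase that comes to -28.9 kcal/mol. With its second basis set the calculation has a reaction energy in electronic energy between the reactant and the product, each at its lowest located minimum at ωB97X-D/def2-TZVP//B3LYP-D3(BJ)/def2-SVP in the gas phase that comes to -26.8 kcal/mol.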